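What happens when methanol meets this imine, and how high is the barrier of that step?

Let us take it from the drawing: `[CH3:4][OH:7].COC(OC)/[CH:5]=[N:1]/C>>[CH2:4]=[O:7].COC(OC)[CH2:5][NH:1]C`.

The step drawn here, read from left to right, is an uncatalysed transfer of two hydrogens from an alcohol to an imine.

Start with the groups on the left side, one molecule at a time. Methanol, `[CH3:4][OH:7]`, has one carbon, C4, and one oxygen, O7. C4 bears three hydrogens, and H4 is the one of them that moves. O7 is joined to C4 and bears H7. The imine, `C/[N:1]=[CH:5]/C(OC)OC`, has a double bond between C5 and N1. N1 carries a methyl group and bears no hydrogen. C5 carries one hydrogen and is joined to a neighbouring carbon, which bears two methoxy groups and one hydrogen of its own. That neighbouring carbon is an acetal carbon. Neither molecule contains a ring, and neither has a formal charge.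

Now take the bonds that change, between these named atoms. There are six of them. In methanol, H4-C4 breaks and O7-H7 breaks. On the imine, H4-C5 forms and H7-N1 forms. H4 is therefore bonded to carbon on both sides of the arrow, to C4 on the left and to C5 on the right. H7 is bonded to oxygen on the left and to nitrogen on the right. C4-O7 rises to a double bond, and C5-N1 drops to a single bond. The two methoxy groups, the acetal carbon and the methyl group on N1 stand unchanged on both sides of the arrow.

On the right side, two new molecules stand. One is formaldehyde, `[CH2:4]=[O:7]`, in which C4 now bears two hydrogens and a double bond to O7. The other is the secondary amine `C[NH:1][CH2:5]C(OC)OC`, in which C5 now bears two hydrogens and N1 bears one.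

B3LYP-D3(BJ)/def2-SVP for energies, geometries and harmonic frequencies alike, ideal gases at 298.15 K and 1 atm each; in this class two molecules meet at the saddle point, and barriers count from the separated molecules. Added here are the changes in zero-point energy and thermal enthalpy and the entropy term, which is minus the temperature times the change in entropy. In electronic energy 19.7 kcal/mol, in free energy 29.9 kcal/mol: this reaction's correction comes to +10.2 kcal/mol. By itself the entropy term is +12.7 kcal/mol: two molecules that moved freely are one unit at the saddle point, and that motion is now vibration. Four in five of 76 counted reactions of the class show a correction from +10.0 kcal/mol to +12.3 kcal/mol, median +10.6 kcal/mol; here it lies inside that range. What to try on a further reaction of the class: add 10.6 kcal/mol, allow a margin of 1.7 kcal/mol; at least four cases in five stayed inside that. Here: 30.3 kcal/mol by the sum, 29.9 kcal/mol by the calculation: 0.4 kcal/mol apart, inside the margin.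

How often such an estimate holds was counted on some computed cases of the class; for further cases it may hold less often.

This step's electronic barrier is better taken from ωB97M-V/def2-TZVP, which on the same geometries gives 30.5 kcal/mol.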